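Reading `C[C@H:7]1[C:8](=[O:4])[CH2:3][CH:1]=[C:2]1C(F)(F)F>>C/[CH:7]=[C:2](\C(F)(F)F)[CH:1]=[CH2:3].[C-:8]#[O+:4]`, the bonds that have to be broken are C7-C8 and C3-C8. The step drawn here, read from left to right, is a cheletropic loss of carbon monoxide from a cyclic ketone to a diene. The starting material is a five-membered ring ketone with a methyl group and a trifluoromethyl group on its ring. The carbonyl carbon C8 carries O4 and is bonded to C7 and C3. C3 is a methylene carbon bonded to C1, which has one hydrogen and a double bond to C2. C2 bears the trifluoromethyl group and is bonded to C7, which bears the methyl group and one hydrogen and is drawn as a stereocentre. The product side has two molecules: the open-chain diene `[CH2:3]=[CH:1]/[C:2](=[CH:7]/C)C(F)(F)F` and carbon monoxide `[C-:8]#[O+:4]`. Both breaking bonds are at C8, which departs with O4. C7-C2 rises to a double bond, and C1-C3 rises to a double bond. C2-C1 drops to a single bond. C3 is now the methylene end of the diene, and the stereocentre drawn at C7 is gone. C8-O4, drawn double in the ketone, is a triple bond in carbon monoxide, with a formal negative charge on C8 and a formal positive charge on O4. Both levels are run on one set of geometries, from B3LYP-D3(BJ)/def2-SVP; the energies are electronic, in the gas phase; a reaction energy is the difference between the separate, relaxed molecules of the two sides. At M06-2X/def2-TZVP this step's reaction energy is 25.7 kcal/mol; at ωB97M-V/def2-TZVP it is 27.6 kcal/mol, a shift of +1.9 kcal/mol. Within the class, over 454 counted steps, the shift has a median of +1.8 kcal/mol, eight of ten from +1.0 kcal/mol to +2.6 kcal/mol; this step is among those counted and lies inside that span. As to a further step of the class, add 1.8 kcal/mol to the value at M06-2X/def2-TZVP, and the result estimates its reaction energy at ωB97M-V/def2-TZVP, usually to within 0.8 kcal/mol, as far as that span reaches from the median; it is the shift's spread that the margin measures: how near either level comes to the true value is another matter. This step by the rule: 25.7 kcal/mol plus 1.8 kcal/mol comes to 27.5 kcal/mol; the value computed at ωB97M-V/def2-TZVP is 27.6 kcal/mol; 0.1 kcal/mol apart, inside the margin.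

How often such an estimate holds was counted on some computed cases of the class; for further cases it may hold less often.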